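Look at the groups on the reacting atoms in this drawing: `CC(C)(C)[C:1](C)(C)[c:3]1[n:2][o:7][c:8](=O)[o:4]1>>CC(C)(C)[C:1](C)(C)[N:2]=[C:3]=[O:4].O=[C:8]=[O:7]`. The step drawn here, read from left to right, is a loss of carbon dioxide from a dioxazolone to an isocyanate (the Lossen type).

What sits at C1? You find two methyl groups and a tert-butyl group, and with C3 as its fourth neighbour this carbon carries no hydrogen. And the molecule on the left as a whole? It is a five-membered ring of one nitrogen, two oxygens and two carbons, and one of those carbons bears a carbonyl oxygen outside the ring. That ring carbon is C8, and O4 and O7 are its two ring neighbours.

Which bonds are gone on the right-hand side? You count three: C1-C3, N2-O7 and C8-O4. Which bond is new there? You count one: C1-N2, which puts the alkyl carbon on nitrogen. What stands on the right, then? The ring is open, and you see two molecules. One is the isocyanate, a chain of C1, N2, C3 and O4 with double bonds on both sides of C3, and in it C3-O4 rises to a double bond. The other is carbon dioxide, built from C8, O7 and the old carbonyl oxygen, and in it O7-C8 rises to a double bond.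

A single level serves throughout, B3LYP-D3(BJ)/def2-SVP in the gas phase, for geometries and harmonic frequencies too; throughout this class one molecule becomes two; for both reaction energies the reactant side's energy is taken off the product side's: a difference between the separate, relaxed molecules of the two sides; 298.15 K, every species an ideal gas at 1 atm. The electronic reaction energy of this step, -42.4 kcal/mol, becomes -58.4 kcal/mol in free energy: the correction amounts to -16.0 kcal/mol. One molecule ends as two, so vibration has turned into free motion: the entropy term alone comes to -14.4 kcal/mol; the rest of the correction, -1.6 kcal/mol, is zero-point energy and thermal enthalpy. For the 8,144 computed steps of whatever class in which one molecule becomes two, the largest with 24 non-hydrogen atoms, the corrections centre on a median of -15.1 kcal/mol, with four in five between -17.1 kcal/mol and -13.3 kcal/mol; a step of an unknown class can go by this: take 15.1 kcal/mol off its electronic reaction energy, give or take 2.0 kcal/mol. The margin is too narrow for some kinds of splitting, though, which take off about 18 kcal/mol. Narrowed to this class (256 counted steps) the median correction is -14.1 kcal/mol and four in five fall between -14.6 kcal/mol and -13.7 kcal/mol; this step's own correction lies under that range. With the class known, take 14.1 kcal/mol off a further step's electronic reaction energy to get the one in free energy, with a margin of 0.5 kcal/mol, that range's farthest reach from its median; a margin here is on the correction alone, not on the reaction energy's own accuracy. For this step the count of molecules alone leads to -57.5 kcal/mol, the calculation to -58.4 kcal/mol: a gap of 0.9 kcal/mol, inside the count's margin of 2.0 kcal/mol. The class's rule on this step: -42.4 kcal/mol less 14.1 kcal/mol gives -56.5 kcal/mol, 1.9 kcal/mol from the computed -58.4 kcal/mol, outside the class's margin of 0.5 kcal/mol; of the two the rule by the count of molecules lands nearer.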